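First reaction, as drawn: `N[CH:2]=[CH2:9].O=[CH:1][CH2:11]O>>N[CH:2]([CH2:9][CH:1]=O)[CH2:11]O`. Second reaction, as drawn: `O=[CH:7][CH:12](O)[C:4](O)=[O:10]>>O=[CH:7][O:10]/[C:4](O)=[CH:12]/O`.

Start with the top one. Two molecules go in. `N[CH:2]=[CH2:9]` is a two-carbon alkene: C2 carries an amino group, C9 is the bare methylene end, and the double bond runs between them. `O=[CH:1][CH2:11]O` is also two carbons long: C1 is an aldehyde carbon, C11 is a methylene carbon that carries a hydroxyl group, and a single bond joins them.

Now what has to change. C11-C1 breaks, which pulls the aldehyde carbon away from its hydroxyl-bearing neighbour. C2-C11 forms, and C9-C1 forms. C2-C9 drops to a single bond. Note to self: read as a whole, the two alkene carbons slot into the old bond between the aldehyde carbon and the hydroxyl-bearing carbon. Each alkene carbon picks up one new carbon neighbour: C2 gets C11 and C9 gets C1. C1 keeps its oxygen, so the carbonyl group is carried over whole and only its carbon neighbour is new. The hydroxyl oxygen and the amino nitrogen stay out of it: neither sits in a bond that changes.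

The product `N[CH:2]([CH2:9][CH:1]=O)[CH2:11]O` is one molecule, a straight chain of four carbons running C11, C2, C9, C1. The hydroxyl group is on C11, the amino group is on C2, and the aldehyde group is at C1, at the other end of the chain from the hydroxyl group. The alkene is gone, and every atom of both partners ends up in this one molecule. The computed saddle point has the reacting atoms in a ring of four atoms: C2, C9, C1 and C11.

The first reaction's barriers are counted from the separated molecules, the second's from the minimum at the reactant end of the path; all stand at ωB97M-V/def2-TZVP on geometries from B3LYP-D3(BJ)/def2-SVP in the gas phase. Temperature 298.15 K; zero-point and thermal terms from a frequency calculation at B3LYP-D3(BJ)/def2-SVP. For the first reaction, in kcal/mol: 47.7 in electronic energy, 49.5 with zero-point energy, 48.3 as an enthalpy, 61.9 as a free energy (harmonic, 1 atm), 60.2 as a free energy (low modes after Grimme, 1 M).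

Now the second reaction. One molecule goes in, `O=[CH:7][CH:12](O)[C:4](O)=[O:10]`, a chain of three carbons. C7 is an aldehyde carbon, C12 in the middle carries a hydroxyl group, and C4 is the carbon of a carboxylic acid, with its own hydroxyl group and its carbonyl oxygen O10.

The formyl group at C7 moves from a carbon to an oxygen: C12-C7 breaks and C7-O10 forms. C4-O10 drops to a single bond, and C12-C4 rises to a double bond. So one bond forms, one breaks, and two change their order. The hydroxyl groups on C12 and C4 stay where they are, and neither of their oxygens enters a bond that changes.

The product `O=[CH:7][O:10]/[C:4](O)=[CH:12]/O` is again one molecule, with the same atoms in a new arrangement. It is a formate ester: O10 now links C7 and C4. C4 and C12 are the two ends of a new carbon-carbon double bond, and each carries a hydroxyl group. The carboxylic acid and the aldehyde of the start are both gone. In the calculation the reacting atoms C7, C12, C4 and O10 form a ring of four atoms at the saddle point.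

The barrier of the second reaction, kind by kind, in kcal/mol: 62.0 (electronic energy), 60.0 (with zero-point energy), 60.0 (enthalpy), 60.1 (free energy, harmonic, 1 atm), 60.0 (free energy, low modes after Grimme, 1 M).

The alkene and the aldehyde start apart and meet; the acid starts alone. Moving the standard state from 1 atm to 1 M lowers the free-energy barrier by 1.9 kcal/mol at 298.15 K (RT ln 24.46) where two molecules become one saddle point, as in the first reaction, and leaves it as it is where one species goes in, as in the second reaction. What is left of the last step once the standard state is set aside, +0.2 in the first reaction and -0.1 kcal/mol in the second, is the low modes' treatment after Grimme.

Putting the alkene and the aldehyde next to the acid, the first reaction starts from two molecules, the second reaction from one; in neither is a hydrogen among the atoms whose bonds form or break.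

The drawings also share one unit: an aldehyde carbon bonded to a carbon that bears a hydroxyl group. In the first reaction that unit is C1 with C11. In the second reaction it is C7 with C12. The carbon-carbon bond inside that unit is the one that breaks in both. Where the aldehyde carbon goes differs. C1 lands on C9, a carbon of an alkene. C7 lands on O10, the oxygen of a carbonyl group. The double bonds differ too: in the first reaction the carbon-carbon double bond is gone at the end, while in the second reaction a carbon-oxygen double bond has given way to a carbon-carbon one. Two bonds form and one breaks in the first reaction; one forms and one breaks in the second. The skeletons part ways as well. In the first reaction two units of two carbons end as one chain of four. In the second reaction a chain of three carbons ends as two joined carbons, with the third held through an oxygen.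

With the alkene and the aldehyde on one side and the lone acid on the other, the second reaction's barrier is the higher by 14.3 kcal/mol in electronic energy; in free energy (low modes after Grimme, 1 M) no more than 1.0 kcal/mol lies between the two.

Both drawings bring four atoms into a ring at the saddle point, the alkene reaction from two partners and the acid reaction from one chain. Step by step, the first reaction's barrier less the second's changes by +3.8 with zero-point energy, by -1.2 on the way to enthalpy, by +13.5 on the way to free energy and by -1.6 kcal/mol in the last step: together +14.5 kcal/mol, from -14.3 kcal/mol in electronic energy to +0.2 kcal/mol in free energy (low modes after Grimme, 1 M); a plus raises the first reaction's barrier against the second's. Of the four steps the step to free energy moves the gap most; what the step to free energy gives, the last step takes back in part.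

Across the alkene slotting into a carbon-carbon bond and the formyl group moving from carbon to oxygen, from enthalpy to free energy (harmonic, 1 atm) the first reaction's barrier shifts by +13.6 and the second reaction's by +0.1 kcal/mol; 13.5 kcal/mol lies between the two steps, and the higher one is the first reaction's.

At the saddle point the alkene and the aldehyde are one structure, held by the forming C2-C11 and C9-C1. The first reaction's step from enthalpy to free energy (harmonic, 1 atm), +13.6 kcal/mol, by its parts: +10.6 from translation, +5.3 from rotation, -2.3 kcal/mol from vibrations.

The acid is one molecule at the start and still one structure at its saddle point, with C12-C7 breaking and C7-O10 forming inside it. Of the second reaction's step of +0.1 kcal/mol from enthalpy to free energy (harmonic, 1 atm), translation gives 0.0, rotation +0.1, the vibrations 0.0 kcal/mol.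

Holding the two partners of the alkene reaction against the lone acid, of the two steps from enthalpy to free energy, the motion of whole molecules (translation and rotation) gives +15.9 in the first reaction and +0.1 kcal/mol in the second reaction: in the first reaction the vibrations give back a part of what the lost motion costs.

For my pair, alkene with aldehyde beside the lone acid, as in 100 of 100 pairs of this kind, the reaction from two molecules has the higher step from enthalpy to free energy.

Where two molecules must meet, the saddle point has less freedom of motion than the separate molecules; the entropy lost, times the temperature, adds to the free-energy barrier.

Taking each drawing on its own again, the largest single step in size is the step from enthalpy to free energy (harmonic, 1 atm) in the first reaction, +13.6 kcal/mol, and the step from electronic energy to electronic energy with zero-point energy in the second, -2.0 kcal/mol.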